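The question is which atoms of these two molecules join, which bonds change between them, and how high the barrier of the step stands. The groups on the reacting atoms can be read straight off the reaction as drawn: `[CH:2]#[N+:5][CH2-:7].C[C:9](C)=[CH2:8]>>C[C:9]1(C)[CH2:7][N:5]=[CH:2][CH2:8]1`. The step drawn here, read from left to right, is a 1,3-dipolar cycloaddition of a nitrile ylide to an alkene.

The nitrile ylide is a chain of three heavy atoms, C2, N5 and C7. C2 is a carbon with one hydrogen, joined to N5 by a triple bond. N5 carries a formal positive charge and has C2 and C7 as its two neighbours. C7 is a methylene end with a formal negative charge. The ylide has no alkyl group or other substituent on any of these three atoms, so hydrogen is all that C2 and C7 carry. The alkene has its double bond between C8 and C9. C8 is a methylene end with two hydrogens. C9 carries two methyl groups and no hydrogen, and these two methyl groups are the only substituents on any reacting atom in the whole reaction.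

Two bonds form, and each joins one end of the ylide to one end of the alkene. C2-C8 forms between the carbon with one hydrogen and the methylene end of the alkene. C7-C9 forms between the methylene end of the ylide and the carbon with the two methyl groups. C8-C9 drops to a single bond. The product is a neutral five-membered ring closed by these two new bonds: N5 bears a double bond to C2, which keeps its one hydrogen, and C9 now bears four carbon neighbours, two of them methyl groups.

Both barriers count from the separated molecules, at B3LYP-D3(BJ)/def2-SVP, with geometries and harmonic frequencies of that level, as ideal gases at 298.15 K and 1 atm each; in this class two molecules meet at the saddle point. A Gibbs free energy of activation adds to the electronic barrier the changes in zero-point energy, thermal enthalpy and, times minus the temperature, entropy. 8.6 kcal/mol in electronic energy, 21.4 kcal/mol in free energy: a correction of +12.8 kcal/mol. Two molecules become one unit at the saddle point, so free motion turns into vibration: the entropy term alone comes to +12.1 kcal/mol. 104 reactions of the class are counted: their median correction is +13.2 kcal/mol, and four of five run from +12.6 kcal/mol to +13.8 kcal/mol; here it lies inside that range. Among these reactions a correction of +13.2 kcal/mol brought the electronic barrier to the one in free energy, within a margin of 0.6 kcal/mol, in at least four cases in five. For this reaction the sum is 21.8 kcal/mol, the computed barrier 21.4 kcal/mol: a gap of 0.4 kcal/mol, inside the margin.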